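B: Of the new bonds in this step, which is the longer at the saddle point?

A: Take the reaction as drawn: `CC(C)CNC(/C=C/CCCCC#C[C:1]#[CH:5])=O.C1CCCC(C1)[N:6]=[N+:8]=[N-:9]>>[cH:5]1[c:1]([n:9][n:8][n:6]1C1CCCCC1)C#CCCCC/C=C/C(NCC(C)C)=O`. Read left to right, the step is a cycloaddition of an azide to a terminal alkyne that gives the 1,4-triazole.

B: Which atoms have to be joined?

A: C5-N6 forms between the terminal alkyne carbon, which carries a hydrogen, and the azide nitrogen that bears the cyclohexyl ring. C1-N9 forms between the inner alkyne carbon and the terminal nitrogen of the azide. The product holds a five-membered ring.

B: What sits on or next to those atoms?

A: C1 is bonded to a carbon of another triple bond. The chain then runs through four methylene groups to a carbon-carbon double bond and an amide. N8 stands between N6 and N9 and bears the formal positive charge, and N9 bears the formal negative one.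

B: And the multiple bonds among the reacting atoms?

A: C5-C1 is drawn as a triple bond in the substrate. N6-N8 and N8-N9 are drawn as double bonds in the azide.

B: Then the questions are open. Does the carbon with the hydrogen or the carbon with the neighbouring triple bond make the shorter contact? What is the barrier, and where does the step finish?

A: Of the new bonds, C1-N9 in the transition state, 2.25 Å, is longer than C5-N6, 2.08 Å.

B: And once the ring is made?

A: The optimised structure has C5-N6 measuring 1.35 Å at the path's end and C1-N9 at 1.36 Å at the end of the path. For the next numbers, the charges and the Wiberg bond orders come from GFN2-xTB.

B: What are the bond orders at the saddle point?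

A: The new bonds show a bond order of 0.27 for C5-N6 in the transition structure and a bond order of 0.22 for C1-N9. The bonds drawn as multiple bonds show a bond order of 2.46 for C5-C1, a bond order of 1.49 for N6-N8 and a bond order of 2.07 for N8-N9.

B: What is the barrier?

A: The source of both energies and geometries is a neural network potential, OrbMol v2. The potential imitates ωB97M-V with def2-TZVPD. A small network taught on related steps at the potential's target DFT level corrected both geometries and energies. For the energies, gas-phase electronic energy is meant, measured from the separate molecules. The computation shows an activation barrier of 16.4 kcal/mol. One starting conformer lies behind the barrier.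

B: And where does the step finish?

A: Computed, the step has an energy change of -77.4 kcal/mol between the separated, relaxed molecules of the two sides. A hydrogen bond that is not drawn joins a hydrogen on nitrogen to N9 in the transition state and at the end.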